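`[CH:2]#[N+:7][CH2-:8].c1ccc([C:6]#[CH:3])nc1>>c1ccc([C:6]2=[CH:3][CH:2]=[N:7][CH2:8]2)nc1`

`[CH:2]#[N+:7][CH2-:8].COC[C:6]#[CH:3]>>COC[C:6]1=[CH:3][CH:2]=[N:7][CH2:8]1`

Read from left to right, both reactions drawn here are of one class: each is a 1,3-dipolar cycloaddition of a nitrile ylide to an alkyne.

What stays the same in both reactions is the ylide, the plain parent molecule: C2 carries one hydrogen and a triple bond to N7, N7 carries the formal positive charge, and C8 is a methylene end with the formal negative charge. The other partner is a terminal alkyne each time, with a hydrogen on C3 and the triple bond C3-C6.

In the 2-pyridyl member and the methoxymethyl member alike, the two carbon ends of the ylide bond to the two alkyne carbons: C2-C3 forms and C8-C6 forms. No bond breaks as drawn. C3-C6 is drawn as a double bond in the product, and the carbon-nitrogen triple bond of the ylide is drawn as a carbon-nitrogen double bond.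

The one change is the group on C6. The 2-pyridyl member has a pyridine ring joined there through the ring carbon next to the ring nitrogen. The methoxymethyl member has a methylene carrying a methoxy group. In each, the group sits directly on a reacting atom, at one end of the new bond C8-C6.

Each product is a neutral five-membered ring of C6, C3, C2, N7 and C8, with C8 as its methylene and the group on C6.

The zero of both barriers is the separated molecules; both kinds of energy are computed on one set of geometries, optimised at B3LYP-D3(BJ)/def2-SVP, with the harmonic frequencies from there; a gap is called only where it is larger than 1.0 kcal/mol; every barrier below is computed at B3LYP-D3(BJ)/def2-SVP in the gas phase; for the free energies every molecule counts as an ideal gas at 1 atm and 298.15 K; two freely moving molecules have become one body at the saddle point, which trades translation and rotation for vibration, and the free energy counts this trade where the electronic energy does not.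

In electronic energy the calculation gives 3.2 kcal/mol for the 2-pyridyl member and 5.4 kcal/mol for the methoxymethyl member: the two lie 2.2 kcal/mol apart, and the 2-pyridyl member has the lower barrier.

In free energy the barrier is 15.3 kcal/mol for the 2-pyridyl member and 17.6 kcal/mol for the methoxymethyl member: the 2-pyridyl member has the lower barrier, by 2.3 kcal/mol.

The barriers move by +12.1 kcal/mol for the 2-pyridyl member and by +12.2 kcal/mol for the methoxymethyl member between electronic energy and free energy; the methoxymethyl member's barrier less the 2-pyridyl member's makes a gap of +2.2 kcal/mol before the change and of +2.3 kcal/mol after, a move of 0.1 kcal/mol.

Over 242 counted pairs, made of 245 reactions of this class, a gap moves by 0.5 kcal/mol in the median where a barrier moves by 12.3 kcal/mol (sizes alone), and by 1.0 kcal/mol or less in eight pairs of ten; the order that is called in electronic energy, in 167 pairs, stands in free energy in 147, is turned round in 1 and is too close to call in 19; this pair is one of those counted.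

Where a further pair of the class comes in, the estimate of the gap in free energy is the gap in electronic energy, to within 1.0 kcal/mol in eight cases of ten; a barrier by itself moves by 12.3 kcal/mol in the median, at least twice as far as a gap (0.5 kcal/mol); the 1.0 kcal/mol comes from the spread of the gaps' moves and says nothing of the error of the harmonic treatment.

Worked on this pair: a move of 0.1 kcal/mol, within the allowance of 1.0 kcal/mol; the pair's order holds: the 2-pyridyl member has the lower barrier in electronic energy and in free energy.

How often such an estimate holds was counted on some computed cases of the class; for further cases it may hold less often.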